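What could the forecaster see? It had the structures, the bonds that change, the level and the medium, and it had no number from the calculation. The reaction as drawn is `C=[CH:8][C@@:6](C)(O)[C:5](N)=[O:1]>>C=[CH:8][O:1]/[C:5](N)=[C:6](\C)O`. In the reactant C6 holds a methyl group, a hydroxyl group, the vinyl group through C8, and C5. C5 holds an amino group and the doubly bound O1. C8-O1 forms and C6-C8 breaks. C5-O1 drops to a single bond, and C6-C5 rises to a double bond.

The forecaster reasoned that the vinyl group would shift from carbon to oxygen in one concerted move. It pictured a four-center arrangement with C8 bridging C6 and O1. It reasoned that such a shift would have no allowed path of low energy. The forecaster thought that the hydroxyl group, the amino group and the vinyl double bond would keep the barrier from being prohibitive. It judged that the intrinsic cost of a four-center shift would still be large, and that the barrier would be high on that account. For the geometry, both partial bonds were expected to be long. The forecaster expected C6-C8 to be stretched well beyond its normal length. It expected C8-O1 to be similarly long, and slightly shorter since oxygen is smaller. The forecaster reasoned that both bonds would have changed about evenly, and that the reaction would be neither strongly uphill nor strongly downhill. It concluded that the transition state should sit centrally along the path.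

A sceptic starts with the most basic matter: is there anything between the two ends at all? The path has a single stage. What motion carries the atoms across? The transition state has a single imaginary frequency of 752i cm-1. Of the stretching of the two forming and breaking bonds in the imaginary mode, C8-O1 makes up 74%.

Next come the distances, and each needs its reference point. For the bond that must break, the calculation has a C6-C8 distance of 1.51 Å at the reactant end of the path. The optimised transition state has a C6-C8 distance of 2.02 Å at the transition state. The forecast of 2.10 Å for C6-C8 was 0.08 Å too long, which counts as a hit.

Where does the forming bond end up? The path arrives at a C8-O1 distance of 1.36 Å at the product end of the path. Back at the saddle, the calculation has a C8-O1 distance of 1.67 Å at the transition state. The forecast of 2.02 Å for C8-O1 was 0.35 Å too long.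

Energies need a convention before they mean anything: unless something else is named, an energy here is an electronic energy at ωB97M-V/def2-TZVP on geometries from B3LYP-D3(BJ)/def2-SVP in the gas phase, and a barrier is counted from the minimum at the reactant end of the path. What separates the two ends of the path? The calculation gives a reaction energy of 35.2 kcal/mol in electronic energy between the minima at the two ends of the path at ωB97M-V/def2-TZVP//B3LYP-D3(BJ)/def2-SVP in the gas phase. At this level the reaction is more strongly uphill than the forecaster expected. And how high is the pass itself? With the saddle point and the minima on both sides kept as optimised at B3LYP-D3(BJ)/def2-SVP, the barrier in electronic energy above the minimum at the reactant end of the path in the gas phase comes to 84.6 kcal/mol at B3LYP-D3(BJ)/def2-SVP, 86.9 kcal/mol at M06-2X/def2-TZVP and 86.3 kcal/mol at ωB97M-V/def2-TZVP. The blind forecast of 52.0 kcal/mol for the barrier in electronic energy above the minimum at the reactant end of the path at ωB97M-V/def2-TZVP//B3LYP-D3(BJ)/def2-SVP in the gas phase was 34.3 kcal/mol too low.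

The remaining question concerns how far the bonding has changed at the saddle, and that needs a measure: the bond orders are of Wiberg's kind, in the IAO basis and the charges are IAO charges, at B3LYP-D3(BJ)/def2-SVP. The two bonds that form and break show a bond order of 0.60 for C8-O1 at the transition state and a bond order of 0.46 for C6-C8. The two bonds that only change order show a bond order of 1.13 for C6-C5 and a bond order of 1.30 for C5-O1.

Has charge moved among the reacting atoms? The calculation places -0.14 e on C8 at the reactant end of the path and 0.03 e on C8 at the transition state. For the oxygen, the pair is -0.49 e on O1 at the reactant end of the path and -0.37 e on O1 at the transition state. The carbon that the vinyl group leaves shows 0.18 e on C6 at the reactant end of the path and 0.07 e on C6 at the transition state.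

Measured against the whole change from one end to the other, how far have the bonds come? C8-O1 stands at 57% of its change in bond order, and C6-C8 stands at 54% of its change in bond order. On average the two forming and breaking bonds stand at 56% of their change in bond order, alongside a synchronicity of 0.97 at the transition state. The blind forecast that the transition state would be central holds: the saddle point is central.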